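Let us start with what is drawn. The reactant is `CC(C)(N)[N+:6](C)([O-:1])[CH2:2]C`, and the centre of it is N6, a nitrogen with a formal positive charge and four substituents. One of them is O1, which carries the formal negative charge. The others are a methyl group, the methylene C2 of an ethyl group, and a quaternary carbon that bears two methyl groups and a primary amino group. O1 and C2 are therefore both attached to N6, neighbours across one atom.

The product is `CC(C)(N)[N:6](C)[O:1][CH2:2]C`. Here N6 is neutral and has three substituents, O1 is neutral too, and the ethyl group hangs on oxygen. Reading the two drawings against each other, two bonds change: C2-N6 breaks, and C2-O1 forms. The ethyl group migrates from nitrogen to the adjacent oxygen, while the methyl group and the amino-bearing carbon stay where they are. The link between N6 and O1 is drawn single on both sides.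

We now need a convention for the energies, which we write in the corner of the board: the level is B3LYP-D3(BJ)/def2-SVP in the gas phase and the energies are given in electronic energy, unless something else is named; a barrier is counted from the minimum at the reactant end of the path. The saddle point and the minima on both sides of it were optimised there, and every other level is a single point on those structures.

So what do we want to know? How high is the barrier for this migration? And how far does that number differ when the same structures are taken to another level?

We take the shifts before the barriers. Staying with the geometry's own level, there is the part of the dispersion correction: at B3LYP-D3(BJ)/def2-SVP, in electronic energy, the D3(BJ) dispersion term raises the barrier, counted from the minimum at the reactant end of the path, by 1.5 kcal/mol. Next we turn to the triple-zeta single points, one level after the other. For the former of the pair, in electronic energy in the gas phase, the change from B3LYP-D3(BJ)/def2-SVP to M06-2X/def2-TZVP//B3LYP-D3(BJ)/def2-SVP raises the barrier, counted from the minimum at the reactant end of the path, by 4.0 kcal/mol. For the latter, in electronic energy in the gas phase, the change from B3LYP-D3(BJ)/def2-SVP to ωB97M-V/def2-TZVP//B3LYP-D3(BJ)/def2-SVP raises the barrier, counted from the minimum at the reactant end of the path, by 1.4 kcal/mol.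

Now the barriers themselves go on the board, side by side for this one saddle point: with the saddle point and the minima on both sides kept as optimised at B3LYP-D3(BJ)/def2-SVP, the barrier in electronic energy above the minimum at the reactant end of the path in the gas phase comes to 56.4 kcal/mol at B3LYP-D3(BJ)/def2-SVP, 54.9 kcal/mol at B3LYP/def2-SVP, 60.3 kcal/mol at M06-2X/def2-TZVP and 57.7 kcal/mol at ωB97M-V/def2-TZVP.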